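`O=[c:8]1[o:5][n:3][c:9]([CH2:6]CC(F)F)[o:2]1`

Look first at what sits on the reacting atoms: C8 carries a carbonyl oxygen, and C9 carries a three-carbon chain through C6, a methylene carbon, which is followed by a second methylene carbon and then a carbon bearing two fluorine atoms and a hydrogen: `O=[c:8]1[o:5][n:3][c:9]([CH2:6]CC(F)F)[o:2]1>>O=[C:8]=[O:5].FC(F)C[CH2:6][N:3]=[C:9]=[O:2]`. As drawn, from left to right, this step is a loss of carbon dioxide from a dioxazolone to an isocyanate (the Lossen type). The molecule on the left, `O=[c:8]1[o:5][n:3][c:9]([CH2:6]CC(F)F)[o:2]1`, is one five-membered ring made up of C8, O5, N3, C9 and O2, with the chain as its one substituent. The right side holds two molecules: carbon dioxide, `O=[C:8]=[O:5]`, which takes C8, O5 and the carbonyl oxygen, and the isocyanate `[O:2]=[C:9]=[N:3][CH2:6]CC(F)F`, which takes N3, C9, O2 and the whole chain. Three drawn bonds are gone on the right: N3-O5, C8-O2 and C6-C9. One new bond stands there, C6-N3, which puts the chain's methylene carbon on nitrogen in place of carbon. O2, cut from C8, remains on C9, where C9-O2 rises to a double bond. O5, cut from N3, remains on C8, where O5-C8 rises to a double bond. For both reaction energies the reactant side's energy is taken off the product side's: a difference between the separate, relaxed molecules of the two sides; the level is B3LYP-D3(BJ)/def2-SVP in the gas phase, for geometries and harmonic frequencies too; throughout this class one molecule becomes two; free energies are for ideal gases at 298.15 K, each species at 1 atm. In electronic energy the reaction energy is -39.0 kcal/mol, in free energy -53.6 kcal/mol: this step's correction comes to -14.6 kcal/mol. -13.3 kcal/mol is the entropy term by itself: splitting one molecule into two trades vibration for translation and rotation; zero-point energy and thermal enthalpy make up the other -1.3 kcal/mol of the correction. For the 8,144 computed steps of whatever class in which one molecule becomes two, the largest with 24 non-hydrogen atoms, the corrections centre on a median of -15.1 kcal/mol, with four in five between -17.1 kcal/mol and -13.3 kcal/mol; without a class to go by, the estimate is the electronic reaction energy less 15.1 kcal/mol, give or take 2.0 kcal/mol. That margin comes from the steps counted, most of which lose a small molecule, and does not hold for every class: many steps that split a molecule take off about 18 kcal/mol. In this class by itself 256 steps are counted: a median correction of -14.1 kcal/mol, with four in five from -14.6 kcal/mol to -13.7 kcal/mol; this step's own correction lies at the lower end of that range. The reaction energy in free energy of a further step of this class is estimated by its electronic reaction energy less 14.1 kcal/mol, the margin being 0.5 kcal/mol, as far as that range reaches from the median; the margins told here describe the correction's spread, not the reaction energy's accuracy. For this step the count of molecules alone leads to -54.1 kcal/mol, the calculation to -53.6 kcal/mol: a gap of 0.5 kcal/mol, inside the count's margin of 2.0 kcal/mol. The class's rule, worked likewise: -39.0 kcal/mol less 14.1 kcal/mol gives -53.1 kcal/mol, 0.5 kcal/mol from the computed -53.6 kcal/mol, inside the class's margin of 0.5 kcal/mol; here the two rules come equally near.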